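At what point of its path does the saddle point of the step `CCC[C:8]#[N+:2][S-:4].c1ccc([C:9]#[CH:7])nc1>>CCC[c:8]1[n:2][s:4][cH:7][c:9]1-c1ccccn1` lie, and where does that place the step among those of its class?

The answer starts from the bonds to be made. Two bonds form: C8-C9, between the carbon of the nitrile sulfide and the internal carbon of the alkyne, and S4-C7, between the sulfur and the terminal carbon of the alkyne. Nothing breaks outright: C8-N2 and C9-C7 stay in place, and each is drawn triple on the left and as a ring bond on the right.

The step drawn here, read from left to right, is a 1,3-dipolar cycloaddition of a nitrile sulfide to an alkyne.

One reactant, `CCC[C:8]#[N+:2][S-:4]`, has C8 joined to N2 and N2 joined to S4. C8 and N2 share a triple bond, N2 carries the formal positive charge, and S4 carries the formal negative charge. S4 has a single neighbour, N2. The group on C8 is a propyl group, an unbranched chain of three carbons, and it is the sole substituent of that molecule.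

The other reactant, `c1ccc([C:9]#[CH:7])nc1`, is a terminal alkyne. C7 bears one hydrogen. C9 bears a pyridine ring, joined through the ring carbon that stands next to the ring nitrogen. The ring nitrogen thus stands two bonds away from C9.

C8 meets C9, which puts the carbon bearing the propyl group next to the carbon bearing the pyridine ring. S4 meets C7, which puts the sulfur next to the carbon that bears the hydrogen.

The product, `CCC[c:8]1[n:2][s:4][cH:7][c:9]1-c1ccccn1`, holds a new five-membered ring of three carbons, one nitrogen and one sulfur. Walking round that ring gives C8, N2, S4, C7, C9 and back to C8. The nitrogen-sulfur bond of the reactant stands in the product as well. The propyl group stays on C8, the pyridine ring stays on C9, and the hydrogen stays on C7. No atom of the pyridine ring takes part in a bond that forms. The formal charges on N2 and S4 are gone in the drawn product, which is neutral at every atom.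

How far a bond has come means the share that it has made of its change in Wiberg bond order between the path's two ends; energies are electronic, at B3LYP-D3(BJ)/def2-SVP, in the gas phase, counted from the complex of the two partners. The step has a barrier of 14.8 kcal/mol and a reaction energy of -70.6 kcal/mol. The saddle point in numbers: C8-C9 2.40 Å (bond order 0.20) and S4-C7 2.57 Å (bond order 0.30). The 205 steps of its class, computed alike, have a median of 18% for how far the two forming bonds have come at the saddle point, and eight of ten lie between 16% and 20%; here it is 20% on the mean: this step lies at the upper edge of that span, within a point of its end. Cut in two at their median reaction energy, -75.4 kcal/mol, these steps part so: the more downhill half has its saddle points at a median of 17%, the other half at 19%: in this class the bonds have come less far at the saddle points of the more downhill steps; this step is of the less downhill half. Three classes computed alike, in the order of their median reaction energies, each with that median and with the median of how far the bonds have come at its saddle points: this step's class, 205 steps: -75.4 kcal/mol, 18%; a 6 pi electrocyclic ring closure, 174 steps: -22.7 kcal/mol, 40%; a Nazarov cyclisation, 34 steps: -2.8 kcal/mol, 45%. A next step of this step's class has 2 points to allow for around the class's median: eight of ten or more of its steps keep within that; less far the more downhill that next step is.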